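`[H]/N=[CH:7]/[NH:3]N(C)ON`

Four atoms make up the ring of reacting atoms at the saddle point: N3, C7, H7 and H3. What has to be known about them before any energy is asked for? The starting molecule is `[H]/N=[CH:7]/[NH:3]N(C)ON`. In it C7 carries H7, N3 carries H3, and N3 is joined to C7 by a single bond as drawn. The products are `CN(ON)[N:3]=[C:7]=N` and `[H][H]`. Reading one side against the other, C7-H7 breaks and N3-H3 breaks. H3-H7 forms, and the two hydrogen atoms leave as a molecule of their own. N3-C7 rises to a double bond, so that C7 ends with a double bond to nitrogen on either side.

Where were the structures found? The saddle point and the minima on both sides of it were optimised at B3LYP-D3(BJ)/def2-SVP in the gas phase, and every other level named below is a single point on those structures.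

That leaves the questions a sceptic has to put. How high is the barrier of this step? Does the number depend on the level at which it is evaluated, and by how much? What does the dispersion term contribute? How does the energy of the product end stand against the reactant end?

A convention must be fixed before any of this: unless something else is named, an energy here is an electronic energy at B3LYP-D3(BJ)/def2-SVP in the gas phase, and a barrier is counted from the minimum at the reactant end of the path.

Now the barrier, level by level: on the geometries optimised at B3LYP-D3(BJ)/def2-SVP, the saddle point's and those of the minima on both sides, the barrier in electronic energy above the minimum at the reactant end of the path in the gas phase comes to 84.1 kcal/mol at B3LYP-D3(BJ)/def2-SVP, 84.5 kcal/mol at B3LYP/def2-SVP, 91.4 kcal/mol at M06-2X/def2-TZVP and 90.4 kcal/mol at ωB97M-V/def2-TZVP.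

The reaction energies come next, in the same order of levels. For the geometry's own level the result is a reaction energy in electronic energy between the minima at the two ends of the path at B3LYP-D3(BJ)/def2-SVP in the gas phase that comes to 30.7 kcal/mol. With the dispersion term left out there is a reaction energy in electronic energy between the minima at the two ends of the path at B3LYP/def2-SVP//B3LYP-D3(BJ)/def2-SVP in the gas phase that comes to 29.5 kcal/mol. The third level yields a reaction energy in electronic energy between the minima at the two ends of the path at M06-2X/def2-TZVP//B3LYP-D3(BJ)/def2-SVP in the gas phase that comes to 30.9 kcal/mol. The fourth yields a reaction energy in electronic energy between the minima at the two ends of the path at ωB97M-V/def2-TZVP//B3LYP-D3(BJ)/def2-SVP in the gas phase that comes to 32.4 kcal/mol.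

What remains is the size of each shift of the barrier against the geometry's own level. As for dispersion, at B3LYP-D3(BJ)/def2-SVP, in electronic energy, the D3(BJ) dispersion term moves the barrier, counted from the minimum at the reactant end of the path, by 0.5 kcal/mol, which counts as about the same. For the third level, going from B3LYP-D3(BJ)/def2-SVP to M06-2X/def2-TZVP//B3LYP-D3(BJ)/def2-SVP, in electronic energy in the gas phase, raises the barrier, counted from the minimum at the reactant end of the path, by 7.4 kcal/mol. For the fourth, going from B3LYP-D3(BJ)/def2-SVP to ωB97M-V/def2-TZVP//B3LYP-D3(BJ)/def2-SVP, in electronic energy in the gas phase, raises the barrier, counted from the minimum at the reactant end of the path, by 6.3 kcal/mol.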